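Bonds that change in `C[Si](C)(C)[C:4]1=[CH:7][C:9](=O)[C:1]1(C)C>>C[Si](C)(C)[C:4](=[C:1](C)C)[CH:7]=[C:9]=O`: C9-C1 breaks, C9-C7 rises to a double bond, C4-C1 rises to a double bond, and C7-C4 drops to a single bond. No pair of atoms that starts unbonded ends up bonded, so this is one bond lost and double bonds shifted along the carbon chain.

Now the reactant, atom by atom. `C[C:1]1(C)[C:9](=O)[CH:7]=[C:4]1[Si](C)(C)C` is a cyclobutenone: a four-membered ring of carbons with a ketone in it. Walk round it. C4 carries the trimethylsilyl group and holds the ring double bond to C7. C7 carries the one ring hydrogen. C9 is the carbonyl carbon, bonded to C7 on one side and to C1 on the other. C1 is the saturated ring carbon with two methyl groups, and it closes the ring back to C4.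

Cut C9-C1 and the ring is gone: what remains is an open chain C9, C7, C4, C1, with the oxygen on one end and the two methyl groups on the other. At C9, C9-C7 rises to a double bond. At C1, C4-C1 rises to a double bond. C7-C4 drops to a single bond.

Tally for the product `C[C:1](C)=[C:4]([CH:7]=[C:9]=O)[Si](C)(C)C`: C9 ends with two double bonds, one to oxygen and one to C7, which makes a ketene unit. C1 is now an alkene carbon, still with its two methyl groups. C4 still carries the trimethylsilyl group, and C7 still has its hydrogen. No group and no hydrogen moves from one carbon to another. One molecule goes in and one comes out, with the same atoms: an isomerisation. What remains is the height of the saddle point between these two structures.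

Each number in a solvent rests on single points at the gas-phase geometries, in electronic energy at B3LYP-D3(BJ)/def2-SVP, and is set against the gas phase; the barrier is counted from the minimum at the reactant end of the path; up to 0.5 kcal/mol counts as about the same. The calculation gives the ring opening a barrier of 29.5 kcal/mol in the gas phase. The conductor-like model raises the barrier by 1.6 kcal/mol in acetonitrile and raises it by 0.9 kcal/mol in toluene. SMD raises the barrier by 1.9 kcal/mol in acetonitrile and raises it by 1.3 kcal/mol in toluene. For each solvent the two continuum models, the conductor-like one and SMD, give barriers within 0.5 kcal/mol of each other. Charges are IAO charges. The labelled atoms are C1, the ring carbon with the methyl groups, C4, the ring carbon with the trimethylsilyl group, C7, the ring carbon with the hydrogen, and C9, the carbonyl carbon; at them C9-C1 breaks, C9-C7 and C4-C1 rise to double bonds, and C7-C4 drops to a single bond. The labelled atoms bear about as much charge, whatever its sign, at the transition state as at the reactant end of the path. Of every 100 steps computed alike whose labelled atoms bear about as much charge, signs aside, at the transition state, acetonitrile in the conductor-like model lowers the barrier in 51, leaves it about the same in 33 and raises it in 16: this step is one of the 16 with the higher barrier; in SMD acetonitrile raises this step's barrier.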